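Student: How high is the barrier of this step, and which of the numbers people quote counts as "the barrier"?

Tutor: Let us begin with the drawing, `O=[C:2]([CH:3]=[N+:5]=[N-:8])[CH2:7]Cc1ccc(Cl)cc1>>[N:8]#[N:5].O=[C:2]=[CH:3][CH2:7]Cc1ccc(Cl)cc1`. The carbonyl carbon C2 has two carbon neighbours: the diazo carbon C3 and the methylene carbon C7. A second methylene links C7 to a para-chlorophenyl ring. C3 carries one hydrogen and the two nitrogens N5 and N8.

As drawn, from left to right, this step is a Wolff rearrangement.

Comparing the two sides, C3-N5 breaks and the nitrogens leave as dinitrogen. C7-C2 breaks, C7-C3 forms, and C2-C3 gains double-bond character.

The forecaster reasoned that the diazo unit would spread its negative charge into the neighbouring carbonyl, so that the carbon-nitrogen bond should be fairly strong. Breaking that bond should cost real energy, and the migration should repay only part of it. It reasoned that a primary alkyl group would migrate less readily than hydrogen or aryl. For the reaction energy, the forecaster expected a trade: the nitrogen-nitrogen triple bond and the ketene would be gained, and the carbon-nitrogen bond and the extra stabilisation of the diazo ketone would be given up. The forecaster judged that the stabilised reactant and the reactive ketene would limit the energy released.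

To put numbers on this, energies are given in electronic energy at ωB97M-V/def2-TZVP//B3LYP-D3(BJ)/def2-SVP in the gas phase, unless something else is named, and a barrier is counted from the reactant at its lowest located minimum. The calculation finds a 32.9 kcal/mol barrier in electronic energy above the reactant at its lowest located minimum at ωB97M-V/def2-TZVP//B3LYP-D3(BJ)/def2-SVP in the gas phase. The blind forecast of 31.0 kcal/mol for the barrier in electronic energy above the reactant at its lowest located minimum at ωB97M-V/def2-TZVP//B3LYP-D3(BJ)/def2-SVP in the gas phase was 1.9 kcal/mol too low, which counts as a hit.

Now we move through the kinds of energy. The next kind brings a 29.2 kcal/mol barrier in electronic energy with zero-point energy above the reactant at its lowest located minimum at ωB97M-V/def2-TZVP//B3LYP-D3(BJ)/def2-SVP in the gas phase. Enthalpy comes next, with a 30.0 kcal/mol barrier in enthalpy above the reactant at its lowest located minimum at ωB97M-V/def2-TZVP//B3LYP-D3(BJ)/def2-SVP in the gas phase.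

The next quantity is the one that enters the rate of the step: the difference between the saddle point and the reactant once temperature and pressure are counted in. The first such figure is a 28.0 kcal/mol barrier in free energy (harmonic, 1 atm) above the reactant at its lowest located minimum at ωB97M-V/def2-TZVP//B3LYP-D3(BJ)/def2-SVP in the gas phase. A change of standard state leaves a 28.0 kcal/mol barrier in free energy (harmonic, 1 M) above the reactant at its lowest located minimum at ωB97M-V/def2-TZVP//B3LYP-D3(BJ)/def2-SVP in the gas phase. A new treatment of the low modes yields a 28.4 kcal/mol barrier in free energy (low modes after Grimme, 1 atm) above the reactant at its lowest located minimum at ωB97M-V/def2-TZVP//B3LYP-D3(BJ)/def2-SVP in the gas phase. The standard state changes once more for a 28.4 kcal/mol barrier in free energy (low modes after Grimme, 1 M) above the reactant at its lowest located minimum at ωB97M-V/def2-TZVP//B3LYP-D3(BJ)/def2-SVP in the gas phase.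

Where does the count begin? Every barrier so far starts from the reactant at its lowest located minimum. A second zero gives a 32.9 kcal/mol barrier in electronic energy above the minimum at the reactant end of the path at ωB97M-V/def2-TZVP//B3LYP-D3(BJ)/def2-SVP in the gas phase.

That leaves the question of where the step leads. The path ends with a reaction energy of -31.9 kcal/mol in electronic energy between the minima at the two ends of the path at ωB97M-V/def2-TZVP//B3LYP-D3(BJ)/def2-SVP in the gas phase. The same ends give a reaction energy of -21.6 kcal/mol in electronic energy between the minima at the two ends of the path at B3LYP-D3(BJ)/def2-SVP in the gas phase. The separate molecules give a reaction energy of -31.8 kcal/mol in electronic energy between the separate, relaxed molecules of the two sides at ωB97M-V/def2-TZVP//B3LYP-D3(BJ)/def2-SVP in the gas phase. The blind forecast of -15.0 kcal/mol for the reaction energy in electronic energy between the separate, relaxed molecules of the two sides at ωB97M-V/def2-TZVP//B3LYP-D3(BJ)/def2-SVP in the gas phase was 16.8 kcal/mol too high.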